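`C[CH:2]=[N+:9]=[N-:1].COC(=O)[C:5]1=[CH:3]C(=O)C=CC1=O`

The ring of atoms in which the bonds change has five members, C2, N9 and N1 from one molecule and C3 and C5 from the other, and the step is drawn as `C[CH:2]=[N+:9]=[N-:1].COC(=O)[C:5]1=[CH:3]C(=O)C=CC1=O>>COC(=O)[C@:5]12C(=O)C=CC(=O)[C@H:3]1[C@H:2](C)[N:9]=[N:1]2`. As drawn, from left to right, this step is a 1,3-dipolar cycloaddition of a diazo compound to an alkene.

Two molecules stand on the left. One is diazoethane, a chain of C2, N9 and N1 with a formal positive charge on N9 and a formal negative charge on N1; C2 carries a methyl group and a hydrogen. The other is a benzoquinone: a six-membered carbon ring with two ketone carbonyl groups opposite each other and two carbon-carbon double bonds, of which C3-C5 is one. The methyl ester group stands on C5, C3 carries a hydrogen, and each end of C3-C5 stands next to one of the ring carbonyl groups. One molecule stands on the right, a bicycle in which a new five-membered ring shares C3-C5 with the six-membered ring. C2-C3 forms, joining the diazo carbon to the ring, and N1-C5 forms, joining the terminal nitrogen to the ring carbon with the ester group. C2-N9 drops to a single bond, and C3-C5 drops to a single bond. Neither formal charge remains on the right, where N9 and N1 are joined by a double bond inside the new ring. C2, C3 and C5 are stereocentres in the product, with the configurations written in its structure.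

A reaction energy here is the product side's energy less the reactant side's, taken between the separate, relaxed molecules of the two sides; the geometries, the harmonic frequencies and the energies all come from one level, B3LYP-D3(BJ)/def2-SVP in the gas phase; in this class two molecules become one. This step's reaction energy: -29.3 kcal/mol in electronic energy, -25.2 kcal/mol with zero-point energy; the correction is +4.1 kcal/mol. Zero-point energy is what vibrations hold even at absolute zero; two molecules end as one, so free motion has turned into further vibrations, and the product side holds more zero-point energy. Whatever the class, over 22,029 computed steps in which two molecules become one, the largest with 28 non-hydrogen atoms, the middle one of the corrections is +4.5 kcal/mol; four in five stay between +3.4 kcal/mol and +5.6 kcal/mol; a step of an unknown class can go by this: add 4.5 kcal/mol to its electronic reaction energy, give or take 1.1 kcal/mol. That count is mostly of cycloadditions, though, and a whole class of any kind can lie outside its margin. For the 719 steps counted in this class alone the correction has a median of +4.9 kcal/mol and spans +4.1 kcal/mol to +5.6 kcal/mol in four cases of five; this step lies at the lower end of that range. The reaction energy with zero-point energy of a further step of this class is estimated by its electronic reaction energy plus 4.9 kcal/mol, the margin being 0.8 kcal/mol (how far that range reaches from its median); the two margins come from how far the corrections scatter; the error of the level itself is in neither. Worked on this step, the rule by the count of molecules gives -24.8 kcal/mol; computed: -25.2 kcal/mol; 0.4 kcal/mol apart, inside the count's margin of 1.1 kcal/mol. The class's rule on this step: -29.3 kcal/mol plus 4.9 kcal/mol gives -24.4 kcal/mol, 0.8 kcal/mol from the computed -25.2 kcal/mol, inside the class's margin of 0.8 kcal/mol; of the two the rule by the count of molecules lands nearer. B3LYP-D3(BJ)/def2-SVP puts this step's electronic reaction energy too high: on the same geometries ωB97M-V/def2-TZVP gives -36.4 kcal/mol.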